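`FC(F)(F)[C:3]([CH:4]=[C:10]=[O:2])=[O:7].[CH2:1]=[O:8]>>FC(F)(F)[C:3]1=[CH:4][C:10](=[O:2])[O:8][CH2:1][O:7]1`

`CC(C)O[C:3](=[O:7])[CH:4]=[C:10]=[O:2].[CH2:1]=[O:8]>>CC(C)O[C:3]1=[CH:4][C:10](=[O:2])[O:8][CH2:1][O:7]1`

Taken from left to right as drawn, the one reaction is a [4+2] cycloaddition of an alpha-oxoketene with a carbonyl compound to a 1,3-dioxin-4-one and so is the other.

The trifluoromethyl member and the isopropoxy member share one reacting frame. On the left-hand side of each stand formaldehyde, with C1 double-bonded to O8, and an alpha-oxoketene, in which the ketene unit of O2, C10 and C4 is attached through C4 to the carbonyl carbon C3, which bears O7. On the right-hand side of each stands a single molecule, whose six-membered ring runs through C3, C4, C10, O8, C1 and O7, with O2 outside the ring on C10. The right-hand side has two bonds that the left-hand side lacks: O7-C1 forms and C10-O8 forms, and these close the ring. Every connection of the left-hand side remains, but three double bonds are gone: C1-O8 drops to a single bond, O7-C3 drops to a single bond and C4-C10 drops to a single bond. C3-C4 rises to a double bond. The one group changed is the substituent on C3: a trifluoromethyl group, joined through its carbon, in the trifluoromethyl member, and an isopropoxy group, joined through its oxygen, in the isopropoxy member. On both sides that group sits directly on C3, an atom whose bonds to O7 and C4 change.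

The reaction energies compared are electronic ones, for the gas phase; lower means more negative or less positive, and a lower member is named only where the two differ by more than 1.0 kcal/mol; the four numbers rest on the structures optimised at B3LYP-D3(BJ)/def2-SVP; one definition serves both members: right-hand side less left-hand side, taken between the separate, relaxed molecules of the two sides.

Taken at B3LYP-D3(BJ)/def2-SVP, the reaction energy is -35.2 kcal/mol in the trifluoromethyl member's case and -24.0 kcal/mol in the isopropoxy member's; the two differ by 11.2 kcal/mol, with the trifluoromethyl member the lower.

For the reaction energy at ωB97M-V/def2-TZVP the calculation returns -34.1 kcal/mol for the trifluoromethyl member and -23.1 kcal/mol for the isopropoxy member: the trifluoromethyl member is lower in reaction energy by 11.0 kcal/mol.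

On paper, the isopropoxy member's reaction forwards and the trifluoromethyl member's backwards add up to an exchange, whose energy is the isopropoxy member's reaction energy less the trifluoromethyl member's.

As the level changes, the trifluoromethyl member's reaction energy shifts by +1.1 kcal/mol, the isopropoxy member's by +0.9 kcal/mol; the difference was +11.2 kcal/mol and becomes +11.0 kcal/mol: a change of 0.2 kcal/mol.

For 824 pairs from 468 reactions of the class, one reaction energy shifts by 1.3 kcal/mol and a pair's difference by 0.6 kcal/mol (median sizes); in eight pairs out of ten the difference changes by 1.4 kcal/mol at most; a lower member can be named at B3LYP-D3(BJ)/def2-SVP in 551 pairs: at ωB97M-V/def2-TZVP the same member is lower in 472, the other in 1, and the call is too close in 78; that count includes this pair.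

If a further pair from the class is to be judged, take the difference as it stands at B3LYP-D3(BJ)/def2-SVP and use that value at ωB97M-V/def2-TZVP: eight pairs out of ten stay within 1.4 kcal/mol; in 472 of the 551 ranked pairs the lower member stays the same; the 0.6 kcal/mol of a difference compares with 1.3 kcal/mol for a reaction energy on its own: at least double; the counts compare one setting with the other and give no verdict on either level.

This pair's own difference changes by 0.2 kcal/mol between the two settings, within the rule's 1.4 kcal/mol; and the trifluoromethyl member keeps the lower reaction energy from B3LYP-D3(BJ)/def2-SVP to ωB97M-V/def2-TZVP.

How often such an estimate holds was counted on some computed cases of the class; for further cases it may hold less often.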